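The question is how high the barrier of this step lies and what its transition state looks like: `C[c:6]1[n:3][n:1][n:5](C(F)F)[n:8]1>>C[C:6]#[N+:8][N-:5]C(F)F.[N:3]#[N:1]`.

The forecaster could see these structures, the bonds that change, the level and the medium, and it saw no number of the calculation. As drawn, from left to right, this step is a loss of dinitrogen from a 2,5-disubstituted tetrazole to a nitrile imine. As drawn, the tetrazole is a five-membered ring that runs C6, N3, N1, N5, N8 and back to C6. C6 carries the methyl group and N5 carries the difluoromethyl group, while N3, N1 and N8 carry no substituent. C6-N3 and N5-N1 break in this step. N3 and N1 leave as dinitrogen, drawn with a triple bond between them. C6, N8 and N5 stay joined as the nitrile imine, where C6-N8 is drawn as a triple bond and the difluoromethyl group remains on N5. The drawn product has a formal positive charge on N8 and a formal negative charge on N5.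

The forecaster reasoned that all six pi electrons of the ring must be reorganised. It expected the barrier to stand above those of ordinary retro-additions of saturated rings. It also expected the stability of the departing dinitrogen to keep the barrier from being prohibitive. The forecaster argued that the methyl group on C6 should stabilise the developing nitrilium-like carbon. It thought the difluoromethyl group should stabilise the negative charge building up on N5. Both effects should lower the barrier compared with the unsubstituted parent. The forecaster concluded with one firm figure for the barrier.

The forecaster judged the step electronically uphill, since a ring would be traded for a dipole plus a free molecule. It reasoned that the transition state should therefore look like the products and lie late. The forecaster mistook C6-N3 for the weaker of the two breaking bonds, which in such a tetrazole is the nitrogen-nitrogen bond N5-N1. It reasoned that the rupture of C6-N3 should generate the nitrilium character. It expected C6-N3 to be the more advanced and the more stretched at the transition state, with N5-N1 lagging and staying the shorter of the two. The forecaster guessed one distance for each of these bonds.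

Now to the calculation. Energies are given in electronic energy with zero-point energy at ωB97M-V/def2-TZVP//B3LYP-D3(BJ)/def2-SVP in the gas phase, unless something else is named, and a barrier is counted from the reactant at its lowest located minimum. The energy of the two sides is the place to begin, and here the calculation arrives at a reaction energy in electronic energy with zero-point energy between the separate, relaxed molecules of the two sides at ωB97M-V/def2-TZVP//B3LYP-D3(BJ)/def2-SVP in the gas phase that comes to 8.9 kcal/mol.

How much does the surrounding medium move the barrier? Going from the gas phase to the SMD (solvation model based on density) continuum model of acetonitrile at B3LYP-D3(BJ)/def2-SVP, in electronic energy, raises the barrier, counted from the reactant at its lowest located minimum, by 1.5 kcal/mol. Going from the gas phase to the SMD (solvation model based on density) continuum model of toluene at B3LYP-D3(BJ)/def2-SVP, in electronic energy, moves the barrier, counted from the reactant at its lowest located minimum, by 1.0 kcal/mol, which counts as about the same.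

Now the height itself. On the geometries optimised at B3LYP-D3(BJ)/def2-SVP, the saddle point's and those of the minima on both sides, the barrier in electronic energy with zero-point energy above the reactant at its lowest located minimum in the gas phase comes to 32.4 kcal/mol at B3LYP-D3(BJ)/def2-SVP, 31.7 kcal/mol at B3LYP/6-31G(d), 37.1 kcal/mol at M06-2X/def2-TZVP, 38.8 kcal/mol at ωB97X-D/def2-TZVP and 38.0 kcal/mol at ωB97M-V/def2-TZVP. The blind forecast of 38.0 kcal/mol for the barrier in electronic energy with zero-point energy above the reactant at its lowest located minimum at ωB97M-V/def2-TZVP//B3LYP-D3(BJ)/def2-SVP in the gas phase was exactly right, which counts as a hit.

The geometry of the saddle point comes next, one breaking bond at a time. Take C6-N3: the optimised structures have a C6-N3 distance of 1.37 Å at the reactant end of the path and a C6-N3 distance of 1.77 Å at the transition state. The forecast of 2.05 Å for C6-N3 was 0.28 Å too long. For the other breaking bond, the calculation has an N5-N1 distance of 1.33 Å at the reactant end of the path and an N5-N1 distance of 2.14 Å at the transition state. The forecast of 1.80 Å for N5-N1 was 0.34 Å too short.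

Distances alone leave open how far the bonding has changed, and the electronic structure of the saddle point speaks to that. The bond orders are of Wiberg's kind, in the IAO basis and the charges are IAO charges, at B3LYP-D3(BJ)/def2-SVP. How far have the bonds come at this point? The bond order of C6-N3 at the transition state, 0.54, is larger than that of N5-N1, 0.34. The two other bonds that change appear as C6-N8 with a bond order of 1.96 at the transition state and N1-N3 with a bond order of 2.51.

The atoms bound for dinitrogen can be followed through their charges. The calculation places a charge of -0.09 e on N1 at the reactant end of the path and a charge of -0.03 e on N1 at the transition state. The partner atom of the departing pair has a charge of -0.20 e on N3 at the reactant end of the path and a charge of -0.05 e on N3 at the transition state.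

Progress along the path can be put in figures for each breaking bond. C6-N3 has covered 59% of the way to its product bond order. N5-N1 has covered 73% of the way to its product bond order. The forecast that C6-N3 would be the more advanced and the more stretched of the two does not hold. On average the two breaking bonds stand at 66% of their change in bond order. Along the path the bonds change in one stage. The blind forecast that the transition state would be late holds: this is a late transition state.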